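Look at what sits on the reacting atoms in `Fc1cc(F)cc([C:8](=[O:9])[N-:1][N+:2]#[C:5]c2ccccc2)c1>>Fc1cc(F)cc(-[c:8]2[o:9][c:5](-c3ccccc3)[n:2][n:1]2)c1`. On the left, C5 carries a plain phenyl ring. C8 carries a phenyl ring with two fluorines, each meta to the point of attachment, and C8 is also the carbonyl carbon, double-bonded to O9 and single-bonded to N1. N1 bears a formal negative charge. Its neighbour N2 bears a formal positive charge and is triple-bonded to C5. Read along the backbone, that gives an open string of five atoms: C5, N2, N1, C8, O9. The two ends of that string are C5 and O9, and these atoms have no bond between them on the left and have one on the right.

The product is an oxadiazole, a five-membered ring of one oxygen, two nitrogens and two carbons, with a phenyl ring on one carbon and the difluorophenyl ring on the other. Nothing leaves and nothing is added, so this is a ring closure within one molecule. The formal charges on N1 and N2 are gone in the product. Now count the bonds. C5-O9 forms, and it is the one new bond. None breaks outright. C8-O9 drops to a single bond. N1-C8 rises to a double bond. C5-N2 goes from a triple bond to a double bond. The two aryl rings stay attached on both sides of the arrow. How high is the barrier to this closure?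

Each number in a solvent rests on single points at the gas-phase geometries, in electronic energy at B3LYP-D3(BJ)/def2-SVP, and is set against the gas phase; the barrier is counted from the minimum at the reactant end of the path; up to 0.5 kcal/mol counts as about the same. The calculation finds a barrier of 6.8 kcal/mol in the gas phase for this ring closure. With the conductor-like model, acetonitrile raises the barrier by 1.7 kcal/mol; toluene raises it by 0.9 kcal/mol. With SMD, acetonitrile raises the barrier by 1.9 kcal/mol; toluene raises it by 1.5 kcal/mol. For toluene SMD leaves the barrier 0.6 kcal/mol above the conductor-like model's, the larger of the two gaps between the models. By charge is meant the IAO charge. The labelled atoms are C5, which bears the phenyl ring, the two nitrogens N2 and N1, the carbonyl carbon C8, which bears the difluorophenyl ring, and the carbonyl oxygen O9; at them C5-O9 forms, N1-C8 rises to a double bond, C5-N2 goes from a triple bond to a double bond, and C8-O9 drops to a single bond. Signs aside, the labelled atoms bear about as much charge at the transition state as at the reactant end of the path. In every 100 steps computed alike whose labelled atoms bear about as much charge, signs aside, at the transition state, acetonitrile in the conductor-like model lowers the barrier in 46, raises it in 18 and leaves it about the same in 36: this step belongs to the 18 with the higher barrier; in SMD acetonitrile raises this step's barrier.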